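Question: which bonds change in the step `CN(C)C(=O)[C:2]1([Se@@:8](C)=[O:7])CCC[CH2:3]1>>CN(C)C(=O)[C:2]1=[CH:3]CCC1.C[Se:8][OH:7]`, and what barrier does the calculation give for it?

C2 is a carbon of a five-membered ring, and beyond its two ring bonds it carries two groups: a dimethylamide group, joined through its carbonyl carbon, and the selenium atom Se8. Se8 bears a methyl group and O7, which is drawn with a double bond to it. Beside C2 in the ring stands C3, a methylene carbon, and H3 is one of its two hydrogens. Counted along the drawn bonds, the path from H3 to O7 runs through C3, C2 and Se8. The step drawn here, read from left to right, is a selenoxide syn elimination.

One molecule gives two. O7 takes H3: H3-O7 forms and H3-C3 breaks. C2-Se8 breaks in the same step. In the ring, C3-C2 rises to a double bond; C2 now bears the dimethylamide group as its one substituent, and C3 a single hydrogen. The second product holds Se8 between its methyl group and O7, by single bonds, and O7 bears the former H3.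

In this class one molecule passes through the saddle point; its barriers here are measured from the reactant at its lowest located minimum, at B3LYP-D3(BJ)/def2-SVP, on that level's own geometries and harmonic frequencies, the gas ideal at 1 atm, 298.15 K. A Gibbs free energy of activation adds to the electronic barrier the changes in zero-point energy, thermal enthalpy and, times minus the temperature, entropy. A barrier of 19.9 kcal/mol in free energy stands beside this step's electronic barrier of 25.2 kcal/mol: the correction is -5.3 kcal/mol. Taken alone the entropy term amounts to -1.3 kcal/mol; with one molecule, translation is kept and rotation nearly so, and what changes is vibration. The corrections of 158 counted steps of the class have a median of -3.6 kcal/mol; four fifths lie from -4.4 kcal/mol to -2.9 kcal/mol; the step told here lies under that range. For a further step of the class: its electronic barrier less 3.6 kcal/mol, margin 0.8 kcal/mol: enough in at least four of five counted steps. Here: 21.6 kcal/mol with the median correction, 19.9 kcal/mol by the calculation: 1.7 kcal/mol apart, outside the margin.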